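Start with the drawn structures. The methoxy member is `CO/[CH:5]=[CH:8]\[CH:9]=[CH2:3].N#C[C:6]#[C:4]C#N>>CO[C@H:5]1[CH:8]=[CH:9][CH2:3][C:6](C#N)=[C:4]1C#N`, and the cyano member is `N#C/[CH:5]=[CH:8]\[CH:9]=[CH2:3].N#C[C:6]#[C:4]C#N>>N#C[C@@H:5]1[CH:8]=[CH:9][CH2:3][C:6](C#N)=[C:4]1C#N`. Both dienes have a methylene end, C3, and both meet the same partner, `N#C[C:6]#[C:4]C#N`, with a cyano group on each of its carbons C6 and C4. The two dienes differ only at their other end, C5, which bears either the methoxy group or the cyano group.

Which bonds change as drawn? C3-C6 and C5-C4 form, and a six-membered ring closes. C3-C9 and C8-C5 drop to single bonds and C6-C4 drops from a triple to a double bond, while C9-C8 rises to a double bond. The varied group therefore stands directly on an atom that gains a bond.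

What does exchanging that group do to the barrier? The setting, unless another is named: electronic energy, ωB97M-V/def2-TZVP//B3LYP-D3(BJ)/def2-SVP, the gas phase, with a barrier measured from the separated molecules. For this exchange, from the methoxy member to the cyano member the barrier in electronic energy above the separated molecules at ωB97M-V/def2-TZVP//B3LYP-D3(BJ)/def2-SVP in the gas phase goes up by 7.6 kcal/mol, from 14.5 kcal/mol to 22.1 kcal/mol. A second pair of barriers stands beside these: the barrier in electronic energy above the separated molecules at B3LYP-D3(BJ)/def2-SVP in the gas phase for the cyano member, 17.6 kcal/mol, is higher than that for the methoxy member, 9.2 kcal/mol.

Where on the path do the transition states stand? Before that question is settled, one convention is needed: the bond orders are of Wiberg's kind, in the IAO basis and the charges are IAO charges, at B3LYP-D3(BJ)/def2-SVP. As for position, the transition state is early in both members.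

How far have the forming bonds come, and what of C6, the atom that receives the methylene end? The two members are about the same in the mean share of their change in bond order that the two forming bonds have made and the charge on C6, all at the transition state.

What charge does the substituted carbon carry? The varied group stands on C5. At this atom, the charge on C5 at the transition state of the methoxy member, 0.12 e, is more positive than that at the transition state of the cyano member, -0.15 e.

And at the opposite end of the diene? C3 is the carbon that joins C6. Here, the charge on C3 at the transition state of the methoxy member, -0.26 e, is more negative than that at the transition state of the cyano member, -0.22 e.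

How evenly do the two new bonds develop in each member? On this measure, the synchronicity at the transition state of the cyano member, 0.83, is larger than that at the transition state of the methoxy member, 0.70.

Where does the step end? Each member arrives at its ring with the two cyano groups of the partner on C6 and C4, and the varied group on C5. For the two products, the reaction energy in electronic energy between the separate, relaxed molecules of the two sides at ωB97M-V/def2-TZVP//B3LYP-D3(BJ)/def2-SVP in the gas phase for the cyano member, -61.7 kcal/mol, is higher than that for the methoxy member, -66.2 kcal/mol.

That leaves C4, which takes the new bond from C5. At this atom, the charge on C4 at the transition state of the methoxy member, -0.09 e, is more negative than that at the transition state of the cyano member, -0.03 e.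

Does the barrier go along with the charge on C4 here?

In this pair the lower barrier in electronic energy above the separated molecules at ωB97M-V/def2-TZVP//B3LYP-D3(BJ)/def2-SVP in the gas phase goes with the more negative charge on C4 at the transition state.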